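Which bonds are made and which are changed in `CC[C:5]#[N+:3][CH2-:9].COC[CH:8]=[CH2:4]>>CC[C:5]1=[N:3][CH2:9][C@@H:8](COC)[CH2:4]1`, and how high is the barrier of this step?

As drawn, from left to right, this step is a 1,3-dipolar cycloaddition of a nitrile ylide to an alkene.

Two bonds have to be made, C5-C4 and C9-C8, and the drawn structures show none that breaks outright. C4-C8, the double bond of the alkene, drops to a single bond.

Now the two molecules. The ylide, `[CH2-:9][N+:3]#[C:5]CC`, has a linear-drawn unit of three heavy atoms at one end. C9 is a methylene end with a formal negative charge, joined by a single bond to N3, which bears the formal positive charge. N3 is joined by a triple bond to C5, and C5 carries an ethyl group. The alkene, `[CH2:4]=[CH:8]COC`, is allyl methyl ether. Its double bond runs between C4, a terminal methylene with two hydrogens, and C8, which has one hydrogen and the methoxymethyl group. That group is a methylene joined through oxygen to a methyl group, and it takes no part in the bonds that change. Each end of the alkene meets a different end of the ylide: C4 pairs with C5, the carbon bearing the ethyl group, and C8 pairs with C9, the carbon with the negative charge.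

The product, `CC[C:5]1=[N:3][CH2:9][C@@H:8](COC)[CH2:4]1`, is neutral and holds a new ring of five atoms: C5, N3, C9, C8 and C4. In it a double bond joins C5 to N3, C5 bears the ethyl group, and C8 is a stereocentre with the methoxymethyl group and one hydrogen.

The geometries come from B3LYP-D3(BJ)/def2-SVP; the barriers, electronic energies in the gas phase, count from the separated molecules. At B3LYP-D3(BJ)/def2-SVP this step's barrier is 2.5 kcal/mol, at ωB97M-V/def2-TZVP 6.0 kcal/mol: a move by +3.5 kcal/mol. The class's own record, 102 steps computed alike: a median move of +2.7 kcal/mol, eight of ten from +2.2 kcal/mol to +3.2 kcal/mol: this step lies over the upper end of that span. What to allow for on a next step of this class computed alike: 0.5 kcal/mol around the barrier at B3LYP-D3(BJ)/def2-SVP with the class's median added, as in eight of ten or more of these steps. For this step the sum is 5.2 kcal/mol and the barrier at ωB97M-V/def2-TZVP 6.0 kcal/mol: 0.8 kcal/mol apart, outside the allowance.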